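Notes on this one, starting from what hangs on the reacting atoms as drawn: `CCC[C:10](=[O:2])[CH:1]=[C:4]=[O:3].FC(F)(F)[CH:7]=[O:6]>>CCC[C:10]1=[CH:1][C:4](=[O:3])[O:6][C@@H:7](C(F)(F)F)[O:2]1`. In the oxoketene, C10 is a ketone carbon: it bears O2 as its carbonyl oxygen and a straight propyl chain, and its third neighbour is C1. C1 bears one hydrogen and links C10 to C4. C4 is the ketene carbon, drawn double to both C1 and O3. So the atoms O2, C10, C1 and C4 run in a line through a ketone group next to a ketene group, with C1 between them. In the aldehyde, C7 bears one hydrogen and a trifluoromethyl group, and O6 is its carbonyl oxygen. The three fluorines sit on the carbon next to C7, one atom away from the reacting atoms. The step drawn here, read from left to right, is a [4+2] cycloaddition of an alpha-oxoketene with a carbonyl compound to a 1,3-dioxin-4-one.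

Now the account of the step. Two bonds form: O2-C7 and C4-O6. So the ketone oxygen of the oxoketene ends up on the aldehyde carbon, and the aldehyde oxygen ends up on the ketene carbon. Both new bonds join the two molecules, and each joins an oxygen to a carbon. Nothing is drawn as breaking outright. What else changes in the drawing is the bond order along the line of atoms and in the aldehyde group. C10-C1 rises to a double bond. O2-C10 drops to a single bond. C1-C4 drops to a single bond. C7-O6 drops to a single bond. C4-O3 is drawn double on both sides of the arrow, on a carbon that in the product also bears O6.

The product has one ring, of six atoms. Going round it from the old ketone oxygen: O2, C10, C1, C4, O6, C7, and back to O2. C10 still bears the propyl chain, and C1 still bears its hydrogen. C7 still bears its hydrogen and the trifluoromethyl group, and now has the ring oxygens O2 and O6 as well. That gives C7 four different neighbours, and the drawing shows one configuration there.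

A bond's progress is the share made of its change in Wiberg bond order from end to end of the path; the energies, electronic, in the gas phase, at B3LYP-D3(BJ)/def2-SVP, count from the complex of the two partners. 3.2 kcal/mol up to the saddle point, -27.0 kcal/mol from end to end of the path. At the saddle point O2-C7 measures 1.99 Å (bond order 0.28) and C4-O6 measures 2.17 Å (bond order 0.16). 22%: so far, on the mean, the two forming bonds have come at the saddle point; over 179 steps of the class, computed alike, the median is 23%, and the middle eight tenths run from 17% to 31%: this step lies inside that span. Halved at the median of their reaction energies, -23.6 kcal/mol, these steps show a median of 21% at the saddle points of the more downhill half and of 26% in the other half: in this class the bonds have come less far at the saddle points of the more downhill steps; this step is of the more downhill half. Three classes computed alike, in the order of their median reaction energies, each with that median and with the median of how far the bonds have come at its saddle points: a 1,3-dipolar cycloaddition of a sulfine (a thiocarbonyl oxide) to an alkyne, 695 steps: -56.6 kcal/mol, 30%; this step's class, 179 steps: -23.6 kcal/mol, 23%; a four-electron ring opening of a 1-azetine, 354 steps: -6.3 kcal/mol, 47%. Within 8 points of the median of this step's class: there lie eight of ten or more of its steps, and so much a next step of the class has to allow for; less far the more downhill that next step is. At the more reliable ωB97M-V/def2-TZVP the median reaction energy for the 1,3-dipolar cycloaddition of a sulfine to an alkyne would be about -49 kcal/mol in place of -56.6 kcal/mol.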